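`Fc1ccccc1[CH2:9][C:7][Cl:1]`

Take H9-C7 and H9-C9, the two bonds at stake in `Fc1ccccc1[CH2:9][C:7][Cl:1]>>Fc1ccccc1/[CH:9]=[CH:7]\[Cl:1]`. As drawn, from left to right, this step is a 1,2-shift of hydrogen in a singlet carbene. What is the molecule on the left? It is `Fc1ccccc1[CH2:9][C:7][Cl:1]`, a carbene. C7 is the carbene carbon: it bears Cl1, holds no hydrogen and is joined to the methylene carbon C9. C9 carries H9 and a second hydrogen, and it stands on a benzene ring. Where is the fluorine? It stands on the ring carbon next to the one that bears C9. What is the molecule on the right? It is `Fc1ccccc1/[CH:9]=[CH:7]\[Cl:1]`, an alkene with chlorine at one end and the fluorophenyl ring at the other. Which bond is new on the product side? H9-C7 forms, which gives C7 a hydrogen that it lacks on the left. Which bond is gone? H9-C9 breaks, and C9 has one hydrogen on the right. What happens between the two carbons? C9-C7 rises to a double bond. How is that double bond drawn? The fluorophenyl ring on C9 and Cl1 on C7 stand on the same side of it, and the former H9 on C7 stands opposite the ring. Geometries, harmonic frequencies and energies are all computed at B3LYP-D3(BJ)/def2-SVP in the gas phase; for both reaction energies the reactant side's energy is taken off the product side's: a difference between the reactant and the product, each at its lowest located minimum; throughout this class one molecule becomes another; 298.15 K, every species an ideal gas at 1 atm. This step's reaction energy is -63.7 kcal/mol in electronic energy and -61.4 kcal/mol in free energy: a correction of +2.3 kcal/mol. The number of molecules stays the same, so translation and nearly all rotation carry over: the entropy term alone comes to +0.6 kcal/mol; the remaining +1.7 kcal/mol of the correction comes from zero-point energy and thermal enthalpy. For the 14,077 computed steps of whatever class in which one molecule becomes another, the largest with 26 non-hydrogen atoms, around a median of 0.0 kcal/mol, four in five of the corrections lie from -1.7 kcal/mol to +2.8 kcal/mol; for a step whose class is not counted, that gives: the electronic reaction energy as it stands, margin 2.8 kcal/mol. Set apart as this class, 117 counted steps show a median correction of +1.7 kcal/mol, with +0.3 kcal/mol to +2.8 kcal/mol for four in five; this step's own correction lies inside that range. The class's rule gives a further step's reaction energy in free energy as its electronic reaction energy plus 1.7 kcal/mol, give or take 1.4 kcal/mol, that range's farthest reach from its median; the margins told here describe the correction's spread, not the reaction energy's accuracy. This step by the coarser rule: -63.7 kcal/mol unchanged, against -61.4 kcal/mol from the calculation, a gap of 2.3 kcal/mol, inside that rule's margin of 2.8 kcal/mol. The class's rule on this step: -63.7 kcal/mol plus 1.7 kcal/mol gives -62.0 kcal/mol, 0.6 kcal/mol from the computed -61.4 kcal/mol, inside the class's margin of 1.4 kcal/mol; on this step the class's rule is the closer of the two.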